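What barrier does the step `c1ccccc1N(C)[CH2:1]c1c(C)n(c(=O)[nH]c1=O)COCC.c12C(=O)[N:8]([O:6])C(=O)c2cccc1>>c1(n(c([nH]c(c1[CH:1]N(c1ccccc1)C)=O)=O)COCC)C.[OH:6][N:8]1C(=O)c2c(C1=O)cccc2` have, and how long are C1-H1 and H1-O6 at its transition state?

On seeing the structures, the forecaster thought that the oxygen-centred radical would remove H1 from C1. The forecaster had the structures, the changing bonds, the method and the questions, but no number. It pictured H1 moving between carbon and oxygen in a nearly linear arrangement. The forecaster reasoned that the radical left on C1 would be stabilised twice, by the nitrogen lone pair and by the double bond and carbonyl of the uracil ring, though it was probably mistaken about the carbonyl, which is only cross-conjugated with the radical. That lone pair was thought to be somewhat diluted by the phenyl ring. The forecaster concluded that the carbon-hydrogen bond should be quite weak. It also judged the oxyl radical to be strongly electrophilic, since two imide carbonyl groups would withdraw electron density from it. The amine substrate should then pass charge to it at the saddle point, and that polar effect should lower the barrier further. Against this, the forecaster argued that attraction between the two partners would be partly lost as the reacting atoms aligned. It concluded that a barrier would remain. The forecaster expected the hydrogen transfer to stay fairly central, with H1-O6 slightly longer than C1-H1 in the transition state.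

The reaction is a hydrogen atom transfer to the phthalimide N-oxyl radical.

C1-H1 breaks and H1-O6 forms. In the product O6 bears the former H1, and C1 is a radical carbon joined to the nitrogen and the uracil ring.

Now the height of the climb: the measure is gas-phase electronic energy, from the complex of the two partners. The neural network potential OrbMol v2 provided the energies and geometries. The potential imitates ωB97M-V with def2-TZVPD. A small network taught on like steps at the potential's target DFT level corrected the electronic energies. The step comes out with an activation barrier of 16.9 kcal/mol. The blind guess of 8.0 kcal/mol for the barrier lies 8.9 kcal/mol under the calculated value. The energy balance of the step stands at a reaction energy that comes to 3.4 kcal/mol from the first minimum to the last, with the products still together as one complex. The start is one located arrangement of the partners, in one conformer, which need not be the lowest.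

Geometry comes next, beginning at O6: the optimised structures have N8-O6 measuring 1.25 Å at the path's reactant end, N8-O6 measuring 1.32 Å at the saddle point and N8-O6 measuring 1.36 Å at the product end of the path. The bond that breaks is C1-H1, and the computation finds C1-H1 at 1.09 Å at the reactant end and C1-H1 measuring 1.27 Å at the saddle. The guess of 1.26 Å for C1-H1 is 0.01 Å shorter than the calculated value. The bond that forms is H1-O6, with H1-O6 measuring 0.98 Å at the end of the path and H1-O6 measuring 1.33 Å at the transition state. The forecast of 1.28 Å for H1-O6 is 0.05 Å shorter than the calculated value. The electronic energies hold no zero-point energy, and a hydrogen moves in this step.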